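I start from the drawing, `C=[C:8](C)[C:6](=O)[O:9][CH:4](O)[OH:2]`. C4 carries a hydrogen, a free hydroxyl group, the hydroxyl oxygen O2 with H2 on it, and the ester oxygen O9. O9 is joined to C6, the carbonyl carbon of the ester. C6 is joined to C8. C8 bears a methyl group and a double bond to a methylene end.

Now the bonds. I list them from `C=[C:8](C)[C:6](=O)[O:9][CH:4](O)[OH:2]>>O[CH:4]=[O:2].C=[CH:8]C.O=[C:6]=[O:9]`. C8-H2 forms. O2-H2 breaks. C4-O9 breaks. C6-C8 breaks. That leaves three fragments: `[O:2]=[CH:4]O`, `C=[CH:8]C` and `O=[C:6]=[O:9]`. I count the reacting atoms: H2, O2, C4, O9, C6, C8. At the transition state they form a ring of six atoms.

What would one expect from the structures alone? The forecaster reasoned that the hydrogen could pass across the ring while the two heavy-atom bonds open. It thought that the second hydroxyl on C4 would let that side of the ring open cheaply. The forecaster judged C6-C8 the hardest bond to break, so it expected that bond to trail. It therefore expected O2-H2 to change before C6-C8. The forecaster pictured a path in two stages through a single saddle point, with the scission of C6-C8 expected to finish beyond it. The forecaster reasoned that the heavy-atom cleavage would be only partly advanced at the saddle, so the transition state should be central. On the height, the forecaster argued that three bonds break and one forms, which should cost energy. It thought that the cyclic arrangement and the stable fragments would keep the cost below that of a plain homolysis.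

Now I walk the path. I need conventions before anything else. For energies: barriers are counted from the minimum at the reactant end of the path; unless something else is named they are given in electronic energy, in the gas phase, at B3LYP-D3(BJ)/def2-SVP. For the bonds: charges are IAO charges and bond orders are Wiberg bond orders in the IAO basis.

I go to the top of the path. There I look at where H2 stands between O2 and C8, and at the two heavy-atom bonds. In the calculation, 49% into the stretch of the path in which the bonds change, the electronic energy at B3LYP-D3(BJ)/def2-SVP in the gas phase stands at 51.9 kcal/mol above the minimum at the reactant end of the path; C8-H2 is 1.33 Å long (bond order 0.42), O2-H2 is 1.28 Å long (0.36), C4-O9 is 2.17 Å long (0.19), C6-C8 is 1.68 Å long (0.70).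

How high is that, stated as a barrier? The path's own value is a barrier of 51.9 kcal/mol in electronic energy above the minimum at the reactant end of the path at B3LYP-D3(BJ)/def2-SVP in the gas phase. A single-point energy on the same geometry yields a barrier of 58.3 kcal/mol in electronic energy above the minimum at the reactant end of the path at ωB97M-V/def2-TZVP//B3LYP-D3(BJ)/def2-SVP in the gas phase. Concerning the height, the blind forecast of 38.0 kcal/mol for the barrier in electronic energy above the minimum at the reactant end of the path at B3LYP-D3(BJ)/def2-SVP in the gas phase was 13.9 kcal/mol too low.

Where does the saddle lie on the path? The blind forecast that the transition state would be central holds: judged by how far the bond changes have come, the transition state is central.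

Next I go to the product end. I look at whether the three fragments stand apart and how the former H2 sits on C8. Here, 100% into the stretch of the path in which the bonds change, the electronic energy at B3LYP-D3(BJ)/def2-SVP in the gas phase stands at 13.8 kcal/mol above the minimum at the reactant end of the path; C8-H2 is 1.08 Å long (bond order 0.88), O2-H2 is 1.81 Å long (0.04), C4-O9 is 2.45 Å long (0.03), C6-C8 is 2.35 Å long (0.07).

Do the bonds change one after the other? For the two heavy-atom bonds the computed path speaks: along the path C6-C8 lags behind C4-O9. Turning to the hydrogen's old bond and the carbon-carbon bond: the blind forecast that O2-H2 would change before C6-C8 along the path has the numbers leaning in its favour: at the saddle they put O2-H2 ahead, though not by enough on every measure for a firm call. As to the profile as a whole, the forecast that the path would run in two stages does not hold: along the path the bonds change in one stage.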